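Note to self: structures first. In `CC[C:4]#[N+:8][O-:7]` the carbon C4 carries an ethyl group and is triple-bonded to N8, which bears the formal plus charge; O7, bonded to N8, bears the formal minus charge. In `CN(C)C(=O)[C:2]#[N:9]` the carbon C2 carries the dimethylamide group through its carbonyl carbon and is triple-bonded to N9, the terminal atom. With labels, the whole reaction is `CC[C:4]#[N+:8][O-:7].CN(C)C(=O)[C:2]#[N:9]>>CC[c:4]1[n:8][o:7][c:2](C(=O)N(C)C)[n:9]1`.

The step drawn here, read from left to right, is a 1,3-dipolar cycloaddition of a nitrile oxide to a cyano group.

The three atoms C4, N8 and O7 of the nitrile oxide span the two atoms C2 and N9 of the cyano group. Two bonds form: C4-N9 joins the carbon end of the nitrile oxide to the cyano nitrogen, and O7-C2 joins its oxygen end to the cyano carbon. C4-N8 and N9-C2, both triple in the reactants, are drawn as ring bonds in the product. The product `CC[c:4]1[n:8][o:7][c:2](C(=O)N(C)C)[n:9]1` is a new ring of five atoms with no formal charge left on N8 or O7, the ethyl group on C4 and the dimethylamide group on C2.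

Geometries from B3LYP-D3(BJ)/def2-SVP; on them electronic energies in the gas phase, barriers from the separated molecules. This step's barrier is 7.5 kcal/mol at B3LYP-D3(BJ)/def2-SVP and 10.9 kcal/mol at ωB97M-V/def2-TZVP: it moves by +3.4 kcal/mol. The moves of 67 steps computed alike in its class have the median +3.8 kcal/mol; eight of ten of those steps lie between +3.1 kcal/mol and +4.5 kcal/mol: this step lies inside that span. What carries over to a next step computed alike is the barrier at B3LYP-D3(BJ)/def2-SVP plus the class's median, with an allowance of 0.7 kcal/mol, as an estimate of the barrier at ωB97M-V/def2-TZVP: eight of ten or more of the steps counted came within the allowance. With nothing added this step's barrier at B3LYP-D3(BJ)/def2-SVP lies 3.4 kcal/mol from the one at ωB97M-V/def2-TZVP; the class's median brings it to 11.3 kcal/mol, which is 0.4 kcal/mol off: within the allowance. None of the 67 steps counted is this step.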